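`C[B:9](C)[CH2:8][C:2](c1ccoc1)=[O:3]`

Let us start with what is on the board. Boron, B9, has three neighbours: two methyl groups and the methylene carbon C8. C8 is joined to the carbonyl carbon C2, and C2 carries O3 and a furan ring. We write the step as `C[B:9](C)[CH2:8][C:2](c1ccoc1)=[O:3]>>C[B:9](C)[O:3][C:2](c1ccoc1)=[CH2:8]`.

As drawn, from left to right, this step is a 1,3-shift of boron from carbon to oxygen in an alpha-boryl ketone.

As drawn, B9-O3 forms and B9-C8 breaks. In the same step, C8-C2 rises to a double bond and C2-O3 drops to a single bond.

From these structures the forecaster reasoned that the empty orbital on B9 was the engine of the step. It reasoned that O3 could reach boron through a cyclic arrangement. The forecaster pictured the B9-C8 bond lengthening while the B9-O3 bond forms, and it mistakenly pictured the carbonyl pi electrons moving into the C8-C2 bond; they move onto O3, and the new pi bond comes from the B9-C8 electrons. It thought that the transition state should be reached with little charge separation.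

For the overall energy the forecaster argued that a boron-oxygen bond would be far stronger than a boron-carbon bond. It expected a cost from trading the carbon-oxygen double bond for a carbon-carbon double bond and a carbon-oxygen single bond. It expected conjugation of the new double bond with the furan ring to recover part of that cost. It concluded that the product should lie clearly below the reactant.

So what height do we give this saddle point? The level is ωB97M-V/def2-TZVP//B3LYP-D3(BJ)/def2-SVP in the gas phase and the energies are given in electronic energy, unless something else is named; a barrier is counted from the reactant at its lowest located minimum. The calculation puts the saddle point at a barrier of 8.5 kcal/mol in electronic energy above the reactant at its lowest located minimum at ωB97M-V/def2-TZVP//B3LYP-D3(BJ)/def2-SVP in the gas phase. The blind forecast of 10.0 kcal/mol for the barrier in electronic energy above the reactant at its lowest located minimum at ωB97M-V/def2-TZVP//B3LYP-D3(BJ)/def2-SVP in the gas phase came out 1.5 kcal/mol too high, which counts as a hit.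

Now we walk through the other kinds of energy. Zero-point energy is the vibrational energy that a molecule keeps even in its lowest quantum state. Counting it brings us to a barrier of 8.4 kcal/mol in electronic energy with zero-point energy above the reactant at its lowest located minimum at ωB97M-V/def2-TZVP//B3LYP-D3(BJ)/def2-SVP in the gas phase. Enthalpy comes next, with a barrier of 7.7 kcal/mol in enthalpy above the reactant at its lowest located minimum at ωB97M-V/def2-TZVP//B3LYP-D3(BJ)/def2-SVP in the gas phase. Then we write down a barrier of 11.0 kcal/mol in free energy (harmonic, 1 atm) above the reactant at its lowest located minimum at ωB97M-V/def2-TZVP//B3LYP-D3(BJ)/def2-SVP in the gas phase. Going from electronic energy to free energy (harmonic, 1 atm) at B3LYP-D3(BJ)/def2-SVP in the gas phase raises the barrier, counted from the reactant at its lowest located minimum, by 2.5 kcal/mol. Our next entry on the board, for the other standard state, is a barrier of 11.0 kcal/mol in free energy (harmonic, 1 M) above the reactant at its lowest located minimum at ωB97M-V/def2-TZVP//B3LYP-D3(BJ)/def2-SVP in the gas phase. Treating the low modes separately leaves us with a barrier of 9.7 kcal/mol in free energy (low modes after Grimme, 1 atm) above the reactant at its lowest located minimum at ωB97M-V/def2-TZVP//B3LYP-D3(BJ)/def2-SVP in the gas phase. Going from electronic energy to free energy (low modes after Grimme, 1 atm) at B3LYP-D3(BJ)/def2-SVP in the gas phase raises the barrier, counted from the reactant at its lowest located minimum, by 1.2 kcal/mol. The last entry in this column is a barrier of 9.7 kcal/mol in free energy (low modes after Grimme, 1 M) above the reactant at its lowest located minimum at ωB97M-V/def2-TZVP//B3LYP-D3(BJ)/def2-SVP in the gas phase.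

Where does the step lead? The step has a reaction energy of -18.7 kcal/mol in electronic energy between the minima at the two ends of the path at B3LYP-D3(BJ)/def2-SVP in the gas phase. The path carries a reaction energy of -17.8 kcal/mol in electronic energy between the minima at the two ends of the path at ωB97M-V/def2-TZVP//B3LYP-D3(BJ)/def2-SVP in the gas phase. The two sides show a reaction energy of -16.0 kcal/mol in electronic energy between the separate, relaxed molecules of the two sides at ωB97M-V/def2-TZVP//B3LYP-D3(BJ)/def2-SVP in the gas phase. The blind forecast of -17.0 kcal/mol for the reaction energy in electronic energy between the separate, relaxed molecules of the two sides at ωB97M-V/def2-TZVP//B3LYP-D3(BJ)/def2-SVP in the gas phase came out 1.0 kcal/mol too low, which counts as a hit.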